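What happens to the atoms of this molecule, and what margin should I keep on the barrier of a further reaction of its class?

Start with the groups at the reacting atoms, as the drawing has them: `C/[C:7](=[N:3]\c1ccccc1F)[O:5][c:6]1ccccc1>>C[C:7]([N:3](c1ccccc1F)[c:6]1ccccc1)=[O:5]`. The step drawn here, read from left to right, is a Chapman rearrangement.

The reactant is one neutral molecule, and C7 stands at its centre. C7 bears a methyl group, a double bond to N3 and a single bond to O5. N3 bears a fluorophenyl group, a six-membered carbon ring whose fluorine sits on the ring carbon next to the one bonded to N3. O5 bears a phenyl ring with no substituent, and C6 is the carbon of that ring bonded to O5. As drawn, the fluorophenyl group and the methyl group stand on the same side of the double bond between C7 and N3, and O5 stands on the other side. C6 and N3 share no bond in the reactant.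

Now read across the arrow, where four bonds change in the same step. The C6-O5 bond breaks, and the C6-N3 bond forms. The O5-C7 bond rises to a double bond, and the C7-N3 bond drops to a single bond. The methyl group, the fluorine and the bonds within both rings stay as drawn.

The product, `C[C:7](=[O:5])[N:3]([c:6]1ccccc1)c1ccccc1F`, is a tertiary amide and an isomer of the reactant. N3 now bears three carbons: C7, C6 and the ring carbon of the fluorophenyl group. C7 is now a carbonyl carbon, and O5 bears no ring.

Both barriers count from the reactant at its lowest located minimum, at B3LYP-D3(BJ)/def2-SVP, with geometries and harmonic frequencies of that level, as an ideal gas at 298.15 K and 1 atm; in this class one molecule passes through the saddle point. Added here are the changes in zero-point energy and thermal enthalpy and the entropy term, which is minus the temperature times the change in entropy. This reaction's barrier: 42.1 kcal/mol in electronic energy, 41.0 kcal/mol in free energy; the correction is -1.1 kcal/mol. 127 reactions of the class are counted: their median correction is -1.0 kcal/mol, and four of five run from -1.7 kcal/mol to -0.5 kcal/mol; here it lies inside that range. For a further reaction of the class: its electronic barrier less 1.0 kcal/mol, margin 0.7 kcal/mol: enough in at least four of five counted reactions. 42.1 kcal/mol less 1.0 kcal/mol leaves 41.1 kcal/mol; computed: 41.0 kcal/mol; the gap, 0.1 kcal/mol, lies inside the margin.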